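Question: for the step `C[C:5](C(N)[C:4](O)=[O:8])([OH:3])[CH2:7]O>>C[C:5](C(N)[C:4](O)([OH:8])[CH2:7]O)=[O:3]`, how high is the barrier, and how much does the number move when the level of theory is changed on the same set of optimised geometries?

Answer. Start with the drawn structures. In the reactant `C[C:5]([OH:3])([CH2:7]O)C(N)[C:4](=[O:8])O`, C5 is a carbon with four different neighbours: a methyl group, the hydroxyl oxygen O3 with its hydrogen H3, the hydroxymethyl carbon C7, and the carbon that bears the amino group. That amino-bearing carbon is the link to C4, the carbon of the carboxylic acid group, whose carbonyl oxygen is O8. In the product `C[C:5](=[O:3])C(N)[C:4](O)([OH:8])[CH2:7]O`, C5 is a ketone carbon, and C4 carries two hydroxyl groups and the hydroxymethyl group.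

Comparing the two structures gives the bonds that must change. C5-C7 breaks and C7-C4 forms, so the hydroxymethyl group moves from one carbon to the other. O3-H3 breaks and O8-H3 forms, so the hydrogen passes from the alcohol oxygen to the carbonyl oxygen. C5-O3 rises to a double bond, and C4-O8 drops to a single bond. At the saddle point the reacting atoms form a ring of six atoms. The saddle point and the minima on both sides of it were optimised at B3LYP-D3(BJ)/def2-SVP in the gas phase; every other level enters as a single point on those geometries.

What does it cost to shift a carbon group and a hydrogen in the same step? As a convention for what comes next, energies are given in electronic energy at B3LYP-D3(BJ)/def2-SVP in the gas phase, unless something else is named, and a barrier is counted from the minimum at the reactant end of the path. For the geometry's own level the calculation gives a barrier of 68.6 kcal/mol in electronic energy above the minimum at the reactant end of the path at B3LYP-D3(BJ)/def2-SVP in the gas phase. The two ends of the path are separated by a reaction energy of 12.0 kcal/mol in electronic energy between the minima at the two ends of the path at B3LYP-D3(BJ)/def2-SVP in the gas phase.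

What happens to the number at the other levels? Take first the level with the same basis set. There the calculation gives a barrier of 69.4 kcal/mol in electronic energy above the minimum at the reactant end of the path at B3LYP/def2-SVP//B3LYP-D3(BJ)/def2-SVP in the gas phase, and going from B3LYP-D3(BJ)/def2-SVP to B3LYP/def2-SVP//B3LYP-D3(BJ)/def2-SVP, in electronic energy in the gas phase, moves the barrier, counted from the minimum at the reactant end of the path, by 0.8 kcal/mol, which counts as about the same. Its value for the step as a whole is a reaction energy of 12.0 kcal/mol in electronic energy between the minima at the two ends of the path at B3LYP/def2-SVP//B3LYP-D3(BJ)/def2-SVP in the gas phase.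

Next come the two levels with the other basis set. For one of them the calculation gives a barrier of 73.9 kcal/mol in electronic energy above the minimum at the reactant end of the path at M06-2X/def2-TZVP//B3LYP-D3(BJ)/def2-SVP in the gas phase, and going from B3LYP-D3(BJ)/def2-SVP to M06-2X/def2-TZVP//B3LYP-D3(BJ)/def2-SVP, in electronic energy in the gas phase, raises the barrier, counted from the minimum at the reactant end of the path, by 5.3 kcal/mol. With it goes a reaction energy of 10.2 kcal/mol in electronic energy between the minima at the two ends of the path at M06-2X/def2-TZVP//B3LYP-D3(BJ)/def2-SVP in the gas phase.

For the remaining level the calculation gives a barrier of 73.9 kcal/mol in electronic energy above the minimum at the reactant end of the path at ωB97M-V/def2-TZVP//B3LYP-D3(BJ)/def2-SVP in the gas phase, along with a reaction energy of 10.5 kcal/mol in electronic energy between the minima at the two ends of the path at ωB97M-V/def2-TZVP//B3LYP-D3(BJ)/def2-SVP in the gas phase. As the calculation has it, going from B3LYP-D3(BJ)/def2-SVP to ωB97M-V/def2-TZVP//B3LYP-D3(BJ)/def2-SVP, in electronic energy in the gas phase, raises the barrier, counted from the minimum at the reactant end of the path, by 5.3 kcal/mol.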